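Start with what the drawn structures show, and trust nothing else yet. In the ketene `O=[C:9]=[CH:4]F`, C4 carries a fluorine and a hydrogen and is double-bonded to C9, which carries a terminal oxygen. In the aldehyde `C[CH:8]=[O:2]`, C8 carries a methyl group and a hydrogen and is double-bonded to O2.

Which bonds have to change? Two bonds form, C4-C8 and C9-O2. C4-C9 drops to a single bond, and C8-O2 drops to a single bond. The product of either path is a lactone with a four-membered ring.

Where, then, is the fork? Both paths change these same bonds. The fork lies in the arrangement of the methyl group on C8 and the fluorine on C4 in the ring: the cis lactone `C[C@@H]1OC(=O)[C@@H]1F` on one path, the trans lactone `C[C@H]1OC(=O)[C@@H]1F` on the other. Written with labels, the two reactions are `O=[C:9]=[CH:4]F.C[CH:8]=[O:2]>>C[C@H:8]1[C@@H:4](F)[C:9](=O)[O:2]1` and `O=[C:9]=[CH:4]F.C[CH:8]=[O:2]>>C[C@@H:8]1[C@@H:4](F)[C:9](=O)[O:2]1`.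

What could be said before any calculation? The forecaster pictured the aldehyde sliding in over the ketene in a crossed approach. It reasoned that the methyl group would turn away from the ketene's carbonyl oxygen. The forecaster reasoned that the fluorine would rotate toward the side of the methyl group as C4 pyramidalized. The forecaster argued that this geometry would deliver the cis ring. To the forecaster, the trans ring would need the methyl group to point toward the carbonyl end early on or the fluorine to swing the long way round. The forecaster expected a mild stabilizing contact between the carbon-fluorine bond and the aldehyde side as a further nudge. The forecaster expected that the cis lactone path would have the lower barrier. The forecaster reasoned that the gap would be modest, since the two transition states would differ only in the orientation of a small substituent.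

The common footing comes first: energies are given in electronic energy at ωB97M-V/def2-TZVP//B3LYP-D3(BJ)/def2-SVP in the gas phase, unless something else is named, and a barrier is counted from the separated molecules. On the two barriers themselves, the blind forecast that the cis lactone path would have the lower barrier does not hold: the barrier in electronic energy above the separated molecules at ωB97M-V/def2-TZVP//B3LYP-D3(BJ)/def2-SVP in the gas phase on the trans lactone path, 11.7 kcal/mol, is lower than that on the cis lactone path, 12.8 kcal/mol. The blind forecast of 1.5 kcal/mol for the gap by which the cis lactone path would lie below the other, both barriers taken in electronic energy above the separated molecules at ωB97M-V/def2-TZVP//B3LYP-D3(BJ)/def2-SVP in the gas phase, came out 2.6 kcal/mol too large.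

How wide is the gap between the two barriers? The barrier in electronic energy above the separated molecules at ωB97M-V/def2-TZVP//B3LYP-D3(BJ)/def2-SVP in the gas phase of the trans lactone path lies 1.1 kcal/mol below that of the cis lactone path. The trans lactone path is favoured over the cis lactone path, of the paths computed.

What do the transition states themselves look like? For the progress of the bonds, the bond orders are of Wiberg's kind, in the IAO basis, at B3LYP-D3(BJ)/def2-SVP. The cis lactone path comes to C4-C8 at 2.37 Å and C9-O2 at 1.84 Å at the transition state of the cis lactone path. The trans lactone path comes to C4-C8 at 2.48 Å and C9-O2 at 1.75 Å at the transition state of the trans lactone path.

How far has each path come at that point? The mean share of their change in bond order that the two forming bonds have made at the transition state of the cis lactone path, 30%, and that at the transition state of the trans lactone path, 32%, are about the same, and the transition state is early in both paths. And how evenly do the two forming bonds advance? The synchronicity at the transition state of the cis lactone path, 0.84, is larger than that at the transition state of the trans lactone path, 0.73.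

And the C9-O2 distance at the transition state: does it go along with the barrier here?

In this pair the lower barrier in electronic energy above the separated molecules at ωB97M-V/def2-TZVP//B3LYP-D3(BJ)/def2-SVP in the gas phase goes with the shorter C9-O2 distance at the transition state.

Next come the two lactones themselves: the reaction energy in electronic energy between the separate, relaxed molecules of the two sides at ωB97M-V/def2-TZVP//B3LYP-D3(BJ)/def2-SVP in the gas phase on the cis lactone path, -45.3 kcal/mol, and that on the trans lactone path, -45.0 kcal/mol, are about the same.

And with the method that supplied the geometries? In the calculation, the barrier in electronic energy above the separated molecules at B3LYP-D3(BJ)/def2-SVP in the gas phase on the cis lactone path, 9.1 kcal/mol, is higher than that on the trans lactone path, 7.6 kcal/mol.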